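Question: estimate the barrier and the look of the transition state of the step `O=c1o[cH:5][c:6](C(F)(F)F)[cH:2][cH:8]1.c1ccc([C:1]#[CH:3])nc1>>O=C1O[C@H:5]2[C:6](C(F)(F)F)=[CH:2][C@@H:8]1[C:1](c1ccccn1)=[CH:3]2`.

On seeing the structures the forecaster thought that the pyrone ring would supply the four diene carbons C5, C6, C2 and C8, and that the alkyne would supply C1 and C3. As drawn, from left to right, this step is a Diels-Alder reaction of a 2-pyrone with an alkyne. Partner A is `O=c1[cH:8][cH:2][c:6](C(F)(F)F)[cH:5]o1`, which bears C2, C5, C6 and C8, and partner B is `[CH:3]#[C:1]c1ccccn1`, which bears C1 and C3. In the ring of the pyrone, C5 stands next to the ring oxygen, C8 stands next to the carbonyl carbon, and the trifluoromethyl group sits on C6. On the alkyne, C3 carries a hydrogen and C1 carries the pyridine ring. Two bonds form, C8-C1 and C5-C3. In the product the ring oxygen and the carbonyl carbon bridge C5 and C8, and double bonds join C6 to C2 and C1 to C3.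

The forecaster reasoned that the ring would have to give up its stabilization. It reasoned that this loss would be the main source of the barrier. The forecaster judged that the alkyne would be an unreactive partner as well. The trifluoromethyl group was thought to deplete C6 and C8 (probably mistakenly in the case of C8, as the diene end that it chiefly depletes is C5), and the pyridine ring was thought to withdraw mildly from the alkyne. The forecaster concluded that neither partner would be a strong donor. It therefore expected a barrier somewhat above that of an activated pyrone.

For the two bonds, the forecaster reasoned that C3 would be easy to approach, and mistook C5 for the diene end richer in electrons, which in this pyrone is C8. On the forecaster's reasoning, C5-C3 should be the bond developed further at the saddle point. The forecaster expected C8-C1 to stay noticeably longer, since C1 bears the pyridine ring. A reluctant ring and a poor alkyne should also call for moderately advanced bond formation. The forecaster concluded that the transition state would be central.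

For the computed answer, the level is ωB97X-D/def2-TZVP//B3LYP-D3(BJ)/def2-SVP in the gas phase and the energies are given in electronic energy, unless something else is named; a barrier is counted from the complex of the two partners. The saddle point is a true one, with a single imaginary frequency of 507i cm-1. The optimised structure has C8-C1 at 2.65 Å at the transition state. The forecast of 2.45 Å for C8-C1 is 0.20 Å shorter than the calculated value. At the other end of the alkyne lies C5-C3 at 1.96 Å. The forecast of 2.18 Å for C5-C3 is 0.22 Å longer than the calculated value.

The height of the step comes out as a barrier of 28.5 kcal/mol in electronic energy above the complex of the two partners at ωB97X-D/def2-TZVP//B3LYP-D3(BJ)/def2-SVP in the gas phase. The blind forecast of 28.0 kcal/mol for the barrier in electronic energy above the complex of the two partners at ωB97X-D/def2-TZVP//B3LYP-D3(BJ)/def2-SVP in the gas phase lies 0.5 kcal/mol under the calculated value and counts as a hit. Past the saddle point comes a reaction energy of -35.7 kcal/mol in electronic energy between the minima at the two ends of the path at ωB97X-D/def2-TZVP//B3LYP-D3(BJ)/def2-SVP in the gas phase. In the product the new bonds stand as C8-C1 at 1.53 Å at the product end of the path and C5-C3 at 1.52 Å. Of the two frontier pairings, the gap from the HOMO of partner A to the LUMO of partner B at B3LYP-D3(BJ)/def2-SVP, 5.9 eV, is larger than the gap from the HOMO of partner B to the LUMO of partner A at B3LYP-D3(BJ)/def2-SVP, 4.5 eV.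

What remains is how far the bonds have come, and here the charges are IAO charges and the bond orders are of Wiberg's kind, in the IAO basis, at B3LYP-D3(BJ)/def2-SVP. The transition state carries a C8-C1 bond order of 0.18 at the transition state and a C5-C3 bond order of 0.47. Within the ring of partner A the calculation has a C2-C6 bond order of 1.39, a C8-C2 bond order of 1.47 and a C6-C5 bond order of 1.26. The alkyne of partner B stands at a C1-C3 bond order of 2.38. C8-C1 stands at 19% of its change in bond order, and C5-C3 stands at 47% of its change in bond order. In the motion across the saddle point, C5-C3 makes up 87% of the stretching of the two forming bonds in the imaginary mode. Along the path the bonds change in one stage, and along the path C5-C3 changes before C8-C1. The two forming bonds have made 33% of their change in bond order on average at the transition state. The blind forecast that the transition state would be central does not hold: the transition state is early.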